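Bonds to make and break in `C[C:4](=[O:1])/[CH:9]=[C:8](/c1cccc(F)c1)[CH3:7]>>C/[C:4]([OH:1])=[CH:9]/[C:8](c1cccc(F)c1)=[CH2:7]`: H7-O1 forms and H7-C7 breaks. H7 has to leave the methyl carbon C7 and reach the carbonyl oxygen O1, and the chain between those two atoms has to reshuffle its double bonds. Reading along that chain: C7-C8 rises to a double bond, C8-C9 drops to a single bond, C9-C4 rises to a double bond and C4-O1 drops to a single bond. C8 carries the fluorophenyl ring, and C4 carries a methyl group of its own. As drawn, from left to right, this step is a [1,5] sigmatropic shift of hydrogen from a methyl group, cis to the carbonyl group, to the oxygen of an enone or enal, giving a dienol.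

The saddle point and the minima on both sides were optimised at B3LYP-D3(BJ)/def2-SVP; each other level below is a single point on those geometries. Open questions for these notes: how high is the barrier at the geometry's own level, how far does that number differ from level to level, and what does the reaction energy come to at each?

Unless something else is named, barriers are counted from the reactant at its lowest located minimum and given in electronic energy, in the gas phase, at B3LYP-D3(BJ)/def2-SVP. Starting there, the calculation gives a 26.3 kcal/mol barrier at B3LYP-D3(BJ)/def2-SVP in the gas phase, in electronic energy, above the reactant at its lowest located minimum. The dienol `C=C(/C=C(/C)O)c1cccc(F)c1` comes with a 9.9 kcal/mol reaction energy at B3LYP-D3(BJ)/def2-SVP in the gas phase, in electronic energy, between the reactant and the product, each at its lowest located minimum.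

The next single points yield a 26.6 kcal/mol barrier at B3LYP/def2-SVP//B3LYP-D3(BJ)/def2-SVP in the gas phase, in electronic energy, above the reactant at its lowest located minimum. For the reaction I note an 11.2 kcal/mol reaction energy at B3LYP/def2-SVP//B3LYP-D3(BJ)/def2-SVP in the gas phase, in electronic energy, between the reactant and the product, each at its lowest located minimum. Set against B3LYP-D3(BJ)/def2-SVP, B3LYP/def2-SVP//B3LYP-D3(BJ)/def2-SVP moves the barrier, counted from the reactant at its lowest located minimum, by 0.3 kcal/mol: the two values count as about the same; both barriers are in electronic energy in the gas phase.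

Then two levels that share a functional and differ in basis set. The first member of the pair comes out with a 24.5 kcal/mol barrier at PBE0-D3(BJ)/def2-SVP//B3LYP-D3(BJ)/def2-SVP in the gas phase, in electronic energy, above the reactant at its lowest located minimum. Its reaction figure is a 9.2 kcal/mol reaction energy at PBE0-D3(BJ)/def2-SVP//B3LYP-D3(BJ)/def2-SVP in the gas phase, in electronic energy, between the reactant and the product, each at its lowest located minimum. Set against B3LYP-D3(BJ)/def2-SVP, PBE0-D3(BJ)/def2-SVP//B3LYP-D3(BJ)/def2-SVP lowers the barrier, counted from the reactant at its lowest located minimum, by 1.8 kcal/mol; both barriers are in electronic energy in the gas phase. The second member of the pair has a 25.0 kcal/mol barrier at PBE0-D3(BJ)/def2-TZVP//B3LYP-D3(BJ)/def2-SVP in the gas phase, in electronic energy, above the reactant at its lowest located minimum. Beside it goes an 8.5 kcal/mol reaction energy at PBE0-D3(BJ)/def2-TZVP//B3LYP-D3(BJ)/def2-SVP in the gas phase, in electronic energy, between the reactant and the product, each at its lowest located minimum. Set against B3LYP-D3(BJ)/def2-SVP, PBE0-D3(BJ)/def2-TZVP//B3LYP-D3(BJ)/def2-SVP lowers the barrier, counted from the reactant at its lowest located minimum, by 1.3 kcal/mol; both barriers are in electronic energy in the gas phase.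

Last pair, again one functional with two basis sets. For the saddle point, the first of these yields a 31.1 kcal/mol barrier at M06-2X/6-31G(d)//B3LYP-D3(BJ)/def2-SVP in the gas phase, in electronic energy, above the reactant at its lowest located minimum. The dienol side reads as a 12.4 kcal/mol reaction energy at M06-2X/6-31G(d)//B3LYP-D3(BJ)/def2-SVP in the gas phase, in electronic energy, between the reactant and the product, each at its lowest located minimum. Set against B3LYP-D3(BJ)/def2-SVP, M06-2X/6-31G(d)//B3LYP-D3(BJ)/def2-SVP raises the barrier, counted from the reactant at its lowest located minimum, by 4.8 kcal/mol; both barriers are in electronic energy in the gas phase. The second of the pair brings a 28.7 kcal/mol barrier at M06-2X/6-311+G(d,p)//B3LYP-D3(BJ)/def2-SVP in the gas phase, in electronic energy, above the reactant at its lowest located minimum. For the dienol I write down a 7.4 kcal/mol reaction energy at M06-2X/6-311+G(d,p)//B3LYP-D3(BJ)/def2-SVP in the gas phase, in electronic energy, between the reactant and the product, each at its lowest located minimum. Set against B3LYP-D3(BJ)/def2-SVP, M06-2X/6-311+G(d,p)//B3LYP-D3(BJ)/def2-SVP raises the barrier, counted from the reactant at its lowest located minimum, by 2.4 kcal/mol; both barriers are in electronic energy in the gas phase.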